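In `C/[CH:5]=[S+:4]/[O-:8].FC(F)(F)[C:9]#[CH:3]>>C[C@H:5]1[S:4][O:8][CH:3]=[C:9]1C(F)(F)F`, the reacting carbon C5 carries a methyl group and one hydrogen, the reacting carbon C9 carries a trifluoromethyl group, and its neighbour C3 carries one hydrogen. The sulfur-containing molecule is a dipole of three atoms: C5 is joined to S4 by a double bond, and S4 is joined to O8 by a single bond, with a formal positive charge on S4 and a formal negative charge on O8. The other molecule is an alkyne whose triple bond joins C9 to the terminal carbon C3. Two bonds form, one at each end of the dipole: C5-C9 joins the two carbons that carry the substituents, and O8-C3 joins the oxygen to the terminal carbon. In the same step, C5-S4 drops to a single bond and C9-C3 becomes a double bond. The product is a neutral ring of five atoms, in which C5 has become a stereocentre and C3 now bears O8.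

The numbers of 49 reactions of our own computing, each, as drawn, a 1,3-dipolar cycloaddition of a sulfine (a thiocarbonyl oxide) to an alkyne, stand together on a card (a summary in numbers, counted over reactions of one class) of this reaction's class; all of them pair a thiocarbonyl S-oxide with a terminal alkyne; where a reaction has more than one path, the card counts the one that bonds the substituted carbon of the alkyne to the carbon end of the dipole. From one of the card's reactions to the next the group trans to the oxygen on the thiocarbonyl S-oxide's hydrogen-bearing carbon and the group on the triple bond change; nothing else that is drawn differs among them. The level is ωB97M-V/def2-TZVP//B3LYP-D3(BJ)/def2-SVP in the gas phase, the energies are electronic, and a barrier counts from the separated molecules. Half of the card's barriers lie under 16.8 kcal/mol, half over it; the middle eight tenths reach from 14.8 kcal/mol to 23.4 kcal/mol. The card's test on itself: each member is left out in turn and given the median of the others; the mean absolute error is 2.6 kcal/mol, and 53% of the estimates lie within two kcal/mol. Left out in its turn, this reaction is given 16.9 kcal/mol. Computed for this reaction itself, the barrier is 16.3 kcal/mol. Against the card's middle eight tenths this barrier lies inside the span. By 0.6 kcal/mol the estimate is too high: a miss smaller than the card's mean error, 2.6 kcal/mol. At the saddle point, for C5-C9 the card's middle eight tenths run from 2.29 Å to 2.43 Å, the card's estimate is 2.35 Å, the calculated length 2.35 Å; for O8-C3 the card's middle eight tenths run from 1.92 Å to 2.09 Å, the card's estimate is 2.02 Å, the calculated length 2.02 Å.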